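`c1ccc(SC[C:3](CSc2ccccc2)=[O:6])cc1.[RuH2:4]<-1<-2(<-[P](C(C)C)(CC[NH:1]2CC[P]1(C(C)C)C(C)C)C(C)C)<-[C-]#[O+]`

Start with the groups bonded to the metal, ruthenium, labelled Ru4, in this step: `c1ccc(SC[C:3](CSc2ccccc2)=[O:6])cc1.[RuH2:4]<-1<-2(<-[P](C(C)C)(CC[NH:1]2CC[P]1(C(C)C)C(C)C)C(C)C)<-[C-]#[O+]>>c1ccc(SC[CH:3](CSc2ccccc2)[O-:6])cc1.[RuH+:4]<-1<-2(<-[P](C(C)C)(C(C)C)CC[NH:1]1CC[P]2(C(C)C)C(C)C)<-[C-]#[O+]`. In the starting complex Ru4 carries carbon monoxide and an amine pincer with two diisopropylphosphino arms. Two hydrides complete the set on Ru4, and one of them is H4. The amine nitrogen N1 of the pincer carries H1. The partner is a ketone, with O6 on its carbonyl carbon C3, and each of its two arms ends in a sulfur atom bearing a six-membered aromatic ring. The energies and geometries come from a neural network potential, OrbMol v2. Now, which atoms move? As the drawing has it, C3-H4 forms while Ru4-H4 breaks. What kind of step is that? The step is a hydride transfer from ruthenium to a carbonyl carbon, which gives an ion pair. In the drawn end, you find the negative charge on O6 and the positive charge on Ru4.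

The drawing leaves several questions open. Do the partners meet before H4 moves? The two molecules make up a single complex at the start. Does H4 part from Ru4 entirely? Though it is not drawn, at the end H4 is still held by Ru4 as well. What becomes of H1? At the end H1 is still on N1 and holds O6, and the two ions lie together as a pair. Can you get distances for the outset and the finish? No bond lengths are given for the start and the end, as too few were checked.

Turn now to the top. Where is H4 at that point? At the top C3-H4 stands at 1.67 Å, and Ru4-H4 is 1.78 Å at the top. The angle Ru4-H4-C3 is 142° at the top. What does the carbonyl group look like there? O6-C3 stands at 1.24 Å at the top. And does the amine already take part? N1-H1 stands at 1.03 Å at the top, and at the top O6···H1 is 2.04 Å. The angle N1-H1-O6 is 143° at the top. What about the pincer nitrogen on the metal? At the top Ru4-N1 measures 2.19 Å.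

Finally, what does the step cost you? OrbMol v2 aims to copy ωB97M-V/def2-TZVPD; a small network trained at this level on similar steps corrected the electronic energies. The electronic energies contain no zero-point energy, and a hydrogen moves in this step. Gas-phase electronic energy is meant, measured from the starting minimum. On that scale, the step climbs over an 11.6 kcal/mol barrier. Only one starting conformer and arrangement of the partners was followed. And where does it finish? The end lies 6.6 kcal/mol above the start.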